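`c1ccc([C:1]#[N+:2][S-:8])cc1.CCCC[C:3]#[CH:4]>>CCCC[c:3]1[c:1](-c2ccccc2)[n:2][s:8][cH:4]1`

`c1ccc([C:1]#[N+:2][S-:8])cc1.FC(F)(F)C[C:3]#[CH:4]>>FC(F)(F)C[c:3]1[c:1](-c2ccccc2)[n:2][s:8][cH:4]1`

Taken from left to right as drawn, each of the two reactions is a 1,3-dipolar cycloaddition of a nitrile sulfide to an alkyne.

One change separates the two reactions: the propyl member carries a propyl group where the trifluoromethyl member carries a trifluoromethyl group. Left-hand side, both members: two molecules. One is the same nitrile sulfide in each, with a phenyl group on C1, C1 triple-bonded to N2, and N2 bonded to S8; the formal positive charge is on N2 and the formal negative charge on S8. The other is a terminal alkyne, C3 triple-bonded to C4, with the hydrogen on C4. Right-hand side, both members: one molecule with a five-membered ring and no formal charges. The ring atoms in sequence are C1, N2, S8, C4 and C3, and C3 closes back onto C1.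

New on the right are two bonds, C1-C3 and S8-C4. No pair of atoms bonded on the left is separated on the right. C1-N2 and C3-C4 are triple on the left and no longer triple on the right, where both are ring bonds.

The changed group is on none of the atoms whose bonds change. In each alkyne a methylene carbon is bonded to C3, and the group is bonded to that methylene carbon, one atom further off. In each product the ring atom C3 has that same methylene carbon on it, with the group in the same place.

The four reaction energies are electronic energies, computed for the gas phase; two reaction energies within 1.0 kcal/mol of each other are too close to call; otherwise the more negative one is named as the lower; reactants and products keep the structures optimised at B3LYP-D3(BJ)/def2-SVP, at whichever level their energy is computed; both reaction energies are defined alike: the difference between the separate, relaxed molecules of the two sides, with the left-hand side subtracted.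

The reaction energies at M06-2X/def2-TZVP are -77.0 kcal/mol (the propyl member) and -79.4 kcal/mol (the trifluoromethyl member); the trifluoromethyl member's reaction energy is the lower of the two, by 2.4 kcal/mol.

The propyl member has a reaction energy of -84.4 kcal/mol at ωB97M-V/def2-TZVP, the trifluoromethyl member one of -86.6 kcal/mol: the trifluoromethyl member is lower in reaction energy by 2.2 kcal/mol.

On paper, the trifluoromethyl member's reaction forwards and the propyl member's backwards add up to an exchange, whose energy is the trifluoromethyl member's reaction energy less the propyl member's.

From M06-2X/def2-TZVP to ωB97M-V/def2-TZVP, -7.4 kcal/mol is the shift of the propyl member's reaction energy and -7.2 kcal/mol that of the trifluoromethyl member's; with its sign, the difference is -2.4 kcal/mol before and -2.2 kcal/mol after the change, 0.2 kcal/mol apart.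

For this class the count runs over 434 pairs, which draw on 325 reactions: this change of level shifts a reaction energy by 7.1 kcal/mol and the difference within a pair by 0.2 kcal/mol, median sizes; in eight pairs out of ten the difference changes by at most 0.6 kcal/mol; a lower member is named at M06-2X/def2-TZVP in 235 pairs; at ωB97M-V/def2-TZVP that member stays lower in 222, gives way in none, and the call is too close in 13; this pair is one of the pairs counted for the class.

If a further pair from the class is to be judged, the difference at ωB97M-V/def2-TZVP can be put equal to the one at M06-2X/def2-TZVP, a rule that is off by 0.6 kcal/mol or less eight times out of ten; in 222 of the 235 ranked pairs the lower member stays the same; for a single reaction energy the median shift is 7.1 kcal/mol: at least twice a difference's 0.2 kcal/mol; what is measured is the change of level, not the error of either level.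

This pair: a change of 0.2 kcal/mol in the difference, within the 0.6 kcal/mol that covers eight pairs in ten; the ranking is the same both times: the trifluoromethyl member lies lower at M06-2X/def2-TZVP and at ωB97M-V/def2-TZVP.

How often such an estimate holds was counted on some computed cases of the class; for further cases it may hold less often.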